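I read the drawing first: `[CH2:5]=[NH+:8][CH2-:4].CC(=O)N[C:1](C)=[CH2:3]>>CC(=O)N[C@:1]1(C)[CH2:4][NH:8][CH2:5][CH2:3]1`. C1 carries a methyl group and the nitrogen of an acetamido group. C3 is a bare methylene end. N8 sits between C4 and C5, two methylene carbons. N8 bears a hydrogen and the formal positive charge. C4 bears the formal negative charge.

As drawn, from left to right, this step is a 1,3-dipolar cycloaddition of an azomethine ylide to an alkene.

Two bonds must form: C5-C3 and C4-C1. C5-N8 drops to a single bond, and so does C3-C1. The new ring in the product holds five atoms: C1, C4, N8, C5 and C3.

What height should I put on this? The forecaster reasoned that a dipole unsubstituted on carbon and nitrogen should be highly reactive. It expected the methyl and acetamido donors on C1 to work against the addition. The forecaster expected a barrier raised by the approach of C4 to the fully substituted C1. And the reaction energy? The forecaster reasoned that two sigma bonds replacing two pi bonds should give a strongly negative value. It expected the quaternary centre at C1 to temper that value slightly.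

Now I commit to numbers. The level is ωB97M-V/def2-TZVP//B3LYP-D3(BJ)/def2-SVP in the gas phase, the energies are given in electronic energy and a barrier is counted from the complex of the two partners, unless something else is named. How high is the saddle point? The calculation finds a barrier of 8.7 kcal/mol at ωB97M-V/def2-TZVP//B3LYP-D3(BJ)/def2-SVP in the gas phase, in electronic energy, above the complex of the two partners. The blind forecast of 11.0 kcal/mol for the barrier in electronic energy above the complex of the two partners at ωB97M-V/def2-TZVP//B3LYP-D3(BJ)/def2-SVP in the gas phase was 2.3 kcal/mol too high.

That is the bare electronic energy. Now I add terms one at a time. With zero-point energy the climb comes to a barrier of 9.5 kcal/mol at ωB97M-V/def2-TZVP//B3LYP-D3(BJ)/def2-SVP in the gas phase, in electronic energy with zero-point energy, above the complex of the two partners. In enthalpy I find a barrier of 8.2 kcal/mol at ωB97M-V/def2-TZVP//B3LYP-D3(BJ)/def2-SVP in the gas phase, in enthalpy, above the complex of the two partners.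

The height a rate equation takes is the gap between the saddle point and the minimum it is counted from, with all thermal terms included. The harmonic treatment gives a barrier of 12.4 kcal/mol at ωB97M-V/def2-TZVP//B3LYP-D3(BJ)/def2-SVP in the gas phase, in free energy (harmonic, 1 atm), above the complex of the two partners. Low modes after Grimme give a barrier of 11.2 kcal/mol at ωB97M-V/def2-TZVP//B3LYP-D3(BJ)/def2-SVP in the gas phase, in free energy (low modes after Grimme, 1 atm), above the complex of the two partners. I switch the standard state now. The harmonic treatment there gives a barrier of 12.4 kcal/mol at ωB97M-V/def2-TZVP//B3LYP-D3(BJ)/def2-SVP in the gas phase, in free energy (harmonic, 1 M), above the complex of the two partners. Low modes after Grimme there give a barrier of 11.2 kcal/mol at ωB97M-V/def2-TZVP//B3LYP-D3(BJ)/def2-SVP in the gas phase, in free energy (low modes after Grimme, 1 M), above the complex of the two partners.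

I keep the same geometries and change the level. With the saddle point and the minima on both sides kept as optimised at B3LYP-D3(BJ)/def2-SVP, the barrier in electronic energy above the complex of the two partners in the gas phase comes to 7.4 kcal/mol at B3LYP-D3(BJ)/def2-SVP, 9.3 kcal/mol at B3LYP/6-31G(d), 7.6 kcal/mol at M06-2X/6-311+G(d,p), 6.2 kcal/mol at PBE0-D3(BJ)/def2-SVP and 8.7 kcal/mol at ωB97M-V/def2-TZVP. Now I set each level against the geometry's own. From B3LYP-D3(BJ)/def2-SVP to B3LYP/6-31G(d)//B3LYP-D3(BJ)/def2-SVP the barrier, counted from the complex of the two partners, rises by 1.9 kcal/mol; both barriers are in electronic energy in the gas phase. Then, from B3LYP-D3(BJ)/def2-SVP to M06-2X/6-311+G(d,p)//B3LYP-D3(BJ)/def2-SVP the barrier, counted from the complex of the two partners, moves by 0.2 kcal/mol: the two values count as about the same; both barriers are in electronic energy in the gas phase. Then, from B3LYP-D3(BJ)/def2-SVP to PBE0-D3(BJ)/def2-SVP//B3LYP-D3(BJ)/def2-SVP the barrier, counted from the complex of the two partners, falls by 1.2 kcal/mol; both barriers are in electronic energy in the gas phase.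

Where does the step lead? The path ends at a -54.0 kcal/mol reaction energy at B3LYP-D3(BJ)/def2-SVP in the gas phase, in electronic energy, between the minima at the two ends of the path. The step has a -64.0 kcal/mol reaction energy at ωB97M-V/def2-TZVP//B3LYP-D3(BJ)/def2-SVP in the gas phase, in electronic energy, between the minima at the two ends of the path. The blind forecast of -52.0 kcal/mol for the reaction energy in electronic energy between the minima at the two ends of the path at ωB97M-V/def2-TZVP//B3LYP-D3(BJ)/def2-SVP in the gas phase was 12.0 kcal/mol too high.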